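Which groups sit on the reacting atoms, and which sit next to them? You can read all of that off the drawing: `CC/[N:5]=[C:1](\C)[N:8](C1CC1)[C:7](C)=O>>CC[N:5](/[C:1](C)=[N:8]/C1CC1)[C:7](C)=O`.

As drawn, from left to right, this step is a 1,3-shift of an acyl group between the two nitrogens of an amidine.

Start with N8, the nitrogen that carries the acyl group in the reactant. What is bonded to it? You find three neighbours, each by a single bond: a cyclopropyl group, the amidine carbon C1 and the carbonyl carbon C7. The cyclopropyl group is a ring of three carbons. C7 bears a methyl group and a double bond to oxygen, which makes the whole substituent an acetyl group. Now look at C1: it bears a methyl group, and it joins both nitrogens, by a single bond to N8 and a double bond to N5. And N5? You see only two neighbours there, C1 and an ethyl group. The two nitrogens are linked through C1 alone, and you will find no formal charge anywhere in the drawing.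

Which bonds change? C7-N8 breaks and C7-N5 forms. In the same step, C1-N5 drops to a single bond and N8-C1 rises to a double bond. What is new in the product? N5 now bears the acetyl group beside its ethyl group, and the cyclopropyl group is the only substituent left on N8.

B3LYP-D3(BJ)/def2-SVP for energies, geometries and harmonic frequencies alike, an ideal gas at 298.15 K and 1 atm; in this class one molecule passes through the saddle point, and barriers count from the reactant at its lowest located minimum. Zero-point energy, thermal enthalpy and entropy all change on the way up; the first two changes, and minus the temperature times the third, make the electronic barrier a free energy of activation. This step's barrier: 29.9 kcal/mol in electronic energy, 28.0 kcal/mol in free energy; the correction is -1.9 kcal/mol. One molecule keeps its translation and nearly all its rotation: the entropy term alone comes to -0.5 kcal/mol. Counted over 78 of the class's steps, the correction has a median of -1.4 kcal/mol; the middle four fifths reach from -2.2 kcal/mol to -0.6 kcal/mol; the step told here lies inside that range. For a further step of the class: its electronic barrier less 1.4 kcal/mol, margin 0.8 kcal/mol: enough in at least four of five counted steps. The rule's answer for this step is 28.5 kcal/mol, the calculated barrier 28.0 kcal/mol; they part by 0.5 kcal/mol: inside the margin.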